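`O=C1CC[CH:5]=[C:7]1Br.Clc1ccc([C:3](=[O:1])[O:8][OH:4])cc1>>O=C1CC[C@@H:5]2[C@@:7]1(Br)[O:4]2.Clc1ccc([C:3]([OH:1])=[O:8])cc1`

`O=C1CC[CH:5]=[C:7]1Br.N#Cc1ccc([C:3](=[O:1])[O:8][OH:4])cc1>>O=C1CC[C@@H:5]2[C@@:7]1(Br)[O:4]2.N#Cc1ccc([C:3]([OH:1])=[O:8])cc1`

The two reactions drawn here belong to one class: read from left to right, each is an epoxidation of an alkene by a peracid (the Prilezhaev reaction).

The 4-chlorophenyl member and the 4-cyanophenyl member differ at one place: the ring carbon across the aromatic ring from the carbon bonded to C3 carries a chlorine atom in the 4-chlorophenyl member and a cyano group in the 4-cyanophenyl member. The alkene partner is the same molecule in both, a five-membered cyclic ketone. Its ring double bond joins C5, which carries one hydrogen, to C7, which carries bromine and is bonded to the carbonyl carbon of the ring. In each peracid, C3 carries the aromatic ring, is double-bonded to O1 and single-bonded to O8, and O8 is joined to O4, which carries H4. The bond changes are the same in both reactions. C5-O4 and C7-O4 form, O4-O8 and O4-H4 break, and H4-O1 forms. C5-C7 drops to a single bond, C3-O1 drops to a single bond, and O8-C3 rises to a double bond. The aromatic ring stands on C3, next to O1 and O8, and the changed group sits further off, at the far side of that ring. One product is an epoxide fused to the five-membered ketone ring. Its three-ring atoms are C5, C7 and O4, and bromine stays on C7. The other product is the carboxylic acid of the peracid, with the chlorine atom or the cyano group in its original place.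

Either member's barrier starts from the separated molecules; at 1.0 kcal/mol or less a gap counts as too close to call; each structure is the one optimised at B3LYP-D3(BJ)/def2-SVP, whatever the level of its energy; the barriers are given in electronic energy, in the gas phase.

At B3LYP-D3(BJ)/def2-SVP the calculation gives 13.8 kcal/mol for the 4-chlorophenyl member and 12.6 kcal/mol for the 4-cyanophenyl member: the 4-cyanophenyl member has the lower barrier, by 1.2 kcal/mol.

The barriers at B3LYP-D3(BJ)/def2-TZVP are 16.9 kcal/mol for the 4-chlorophenyl member and 15.4 kcal/mol for the 4-cyanophenyl member, a gap of 1.5 kcal/mol with the 4-cyanophenyl member as the lower.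

Set against B3LYP-D3(BJ)/def2-SVP, B3LYP-D3(BJ)/def2-TZVP moves the 4-chlorophenyl member's barrier by +3.1 kcal/mol and the 4-cyanophenyl member's by +2.8 kcal/mol; the gap between the two, counted as the 4-cyanophenyl member's barrier less the 4-chlorophenyl member's, changes from -1.2 kcal/mol to -1.5 kcal/mol, by 0.3 kcal/mol.

Among 551 counted pairs that 404 reactions of the class form, by size, the median move is 1.8 kcal/mol for a barrier and 0.5 kcal/mol for a gap, and eight gaps of ten move by 1.0 kcal/mol or less; among the 390 pairs with a called gap at B3LYP-D3(BJ)/def2-SVP the order is the same at B3LYP-D3(BJ)/def2-TZVP for 355, the other way round for none and too close to call for 35; this pair is among those counted.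

Where a further pair of the class comes in, the gap at B3LYP-D3(BJ)/def2-TZVP is usually found within 1.0 kcal/mol of the gap at B3LYP-D3(BJ)/def2-SVP; the barriers themselves move at least twice as far: 1.8 kcal/mol in the median against 0.5 kcal/mol; these numbers leave aside how near either level comes to the truth.

This pair's gap moves by 0.3 kcal/mol, within the allowance of 1.0 kcal/mol; the 4-cyanophenyl member has the lower barrier at B3LYP-D3(BJ)/def2-SVP and at B3LYP-D3(BJ)/def2-TZVP alike: the order holds.

How often such an estimate holds was counted on some computed cases of the class; for further cases it may hold less often.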